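Which bonds change in `CC[S:8]([CH2:4][CH3:7])=[N:1]S(=O)(=O)c1ccccc1>>[CH2:7]=[CH2:4].CC[S:8][NH:1]S(=O)(=O)c1ccccc1`, and how high is the barrier of this step? The reactant `CC[S:8]([CH2:4][CH3:7])=[N:1]S(=O)(=O)c1ccccc1` has a sulfur atom, S8, that bears two ethyl groups and is drawn with a double bond to the nitrogen N1. N1 carries a benzenesulfonyl group, whose own sulfur bears two oxygens and a phenyl ring. As drawn, from left to right, this step is a syn elimination of a sulfilimine over five centres, the nitrogen taking the beta hydrogen, giving an alkene and a sulfenamide. One of the two ethyl groups on S8 is the reacting one: its methylene carbon C4, with two hydrogens, is bonded to S8, and its methyl carbon C7 carries three hydrogens, one of them H7. A chain of drawn bonds runs from N1 through S8, C4 and C7 to H7, and the two ends of that chain, N1 and H7, are unbonded in the reactant. From left to right, H7-C7 breaks and C4-S8 breaks, which detaches the reacting ethyl group from sulfur. The right side has two molecules. In the ethene `[CH2:7]=[CH2:4]`, C7-C4 rises to a double bond, and C4 and C7 each bear two hydrogens. In the sulfenamide `CC[S:8][NH:1]S(=O)(=O)c1ccccc1`, H7-N1 forms, N1 now bears the former H7 and the sulfonyl group, and S8 bears one ethyl group and is drawn with a single bond to nitrogen. The two barriers told here count from the reactant at its lowest located minimum; in this class one molecule passes through the saddle point; all at B3LYP-D3(BJ)/def2-SVP, geometries and harmonic frequencies too, as an ideal gas at 298.15 K and 1 atm. To the electronic barrier are added the changes in zero-point energy and thermal enthalpy and the entropy term, which is minus the temperature times the change in entropy. For this step the calculation gives 23.1 kcal/mol in electronic energy and 19.8 kcal/mol in free energy: its correction is -3.3 kcal/mol. 95 steps of the class are counted: their median correction is -3.6 kcal/mol, and four of five run from -4.2 kcal/mol to -3.1 kcal/mol; this step's correction lies inside that range. An estimate for a further step of the class: its electronic barrier with 3.6 kcal/mol taken off, give or take 0.6 kcal/mol; at least four counted steps in five bear that out. For this step the median correction gives 19.5 kcal/mol, the computed barrier 19.8 kcal/mol: a gap of 0.3 kcal/mol, inside the margin. On the same geometries the more reliable ωB97M-V/def2-TZVP gives this step an electronic barrier of 34.8 kcal/mol.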